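The bonds to be made and those to be reduced in order are named by the atom labels of the reaction: `C[C:1](C)=[C:2]=O.C[C:9]#[CH:5]>>C[C:1]1(C)[C:2](=O)[C:9](C)=[CH:5]1`. The step drawn here, read from left to right, is a [2+2] cycloaddition of a ketene with an alkyne to a cyclobutenone. Two new bonds form, C1-C5 and C2-C9, and no bond breaks outright. The other two changes lie inside the reactants: C1-C2 drops to a single bond, and C9-C5 goes from a triple to a double bond. The ketene `C[C:1](C)=[C:2]=O` is a chain of three heavy atoms joined by two double bonds: C1, C2 and the oxygen. C1 is the end carbon of that chain and bears two methyl groups and no hydrogen. C2 is the central atom, bonded to C1 and to the oxygen, and it carries no other substituent. The alkyne `[CH:5]#[C:9]C` has two different ends at its triple bond: C9 bears a methyl group and C5 bears one hydrogen. No atom of either reactant carries a formal charge, and neither reactant contains a ring. The labels fix the connection as drawn: the central ketene carbon C2 joins the methyl-bearing alkyne carbon C9, and the dimethyl carbon C1 joins the hydrogen-bearing end C5. The product `C[C:9]1=[CH:5][C:1](C)(C)[C:2]1=O` holds a new four-membered carbon ring of C1, C2, C9 and C5, with a ketone carbonyl at C2, both methyl groups on the saturated C1, and a double bond between C9, with its methyl group, and C5, with its hydrogen. Barriers from the separated molecules, in electronic energy, in the gas phase, on geometries optimised at B3LYP-D3(BJ)/def2-SVP. This step's barrier reads 28.8 kcal/mol at B3LYP/def2-SVP and 22.9 kcal/mol at B3LYP-D3(BJ)/def2-SVP, a move by -5.9 kcal/mol. Among the 51 steps of its class computed alike the median move is -6.5 kcal/mol; between -8.1 kcal/mol and -4.7 kcal/mol lie eight of ten: this step lies inside that span. What to allow for on a next step of this class computed alike: 1.8 kcal/mol around the barrier at B3LYP/def2-SVP with the class's median added, as in eight of ten or more of these steps. For this step too the sum came within the allowance: 22.3 kcal/mol, 0.6 kcal/mol from its barrier at B3LYP-D3(BJ)/def2-SVP; without the median added the miss is 5.9 kcal/mol; this step is itself among the 51 steps counted.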